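In `C=CC[N:3]=[N+:1]=[N-:2].c1cc(C[C:6]#[CH:9])co1>>C=CC[n:3]1[n:1][n:2][cH:9][c:6]1Cc1ccoc1` the bonds to be made are N3-C6 and N2-C9. As drawn, from left to right, this step is a 1,3-dipolar cycloaddition of an azide to an alkyne.

The left side holds two separate molecules. One is allyl azide, an unbranched chain of three nitrogens in which N3 carries the allyl group through its methylene carbon, the middle atom N1 bears the formal positive charge and the end atom N2 bears the formal negative charge. The other is a terminal alkyne: the end carbon C9 carries one hydrogen, and C6 carries a methylene group that links the triple bond to a furan ring, at a ring carbon that has no bond to the ring oxygen. The right side holds one molecule, a triazole whose five-membered ring runs N3, N1, N2, C9, C6 and back to N3. No bond has to be broken outright: N3-N1 drops to a single bond, and C6-C9, triple on the left, is drawn as a double bond in the ring. N1 and N2 carry no formal charge in the product. The allyl group on N3 and the furylmethyl group on C6 stand on neighbouring ring atoms, and C9 is the ring carbon that bears hydrogen.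

Electronic energies in the gas phase are used throughout; a reaction energy is the difference between the separate, relaxed molecules of the two sides; both levels are run on one set of geometries, from B3LYP-D3(BJ)/def2-SVP. This step's reaction energy reads -69.4 kcal/mol at B3LYP/def2-SVP and -78.1 kcal/mol at B3LYP-D3(BJ)/def2-SVP; that is a shift of -8.7 kcal/mol. In this class, with 427 steps counted, shifts run from -8.2 kcal/mol to -5.3 kcal/mol in eight cases of ten, with a median of -6.7 kcal/mol; this step is among those counted and lies under that span. With a further step of this class in hand, the class's rule gives that step's reaction energy at B3LYP-D3(BJ)/def2-SVP as the one at B3LYP/def2-SVP less 6.7 kcal/mol, with a margin of 1.5 kcal/mol (how far that span reaches from its median); it is the shift's spread that the margin measures: how near either level comes to the true value is another matter. This step by the rule: -69.4 kcal/mol less 6.7 kcal/mol comes to -76.1 kcal/mol; at B3LYP-D3(BJ)/def2-SVP the calculation gives -78.1 kcal/mol, a gap of 2.0 kcal/mol, outside the margin.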